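In `c1(c(N)cccc1)-c1nnc(-c2c(OC[CH:3]=[CH2:6])[c:8]c(N)cc2)o1>>c1(-c2ccccc2N)nnc(o1)-c1c2OC[C@H:3]([CH2:6])[c:8]2c(N)cc1`, C8 on the left is a ring carbon with no hydrogen drawn on it. One of its neighbours carries the amino group, and the other carries the oxygen of the allyloxy group. That oxygen-bearing ring carbon has the oxadiazole-bearing ring carbon as its other neighbour. The oxygen is joined through a methylene group to C3, and C3 is double-bonded to the terminal carbon C6. In kind, the step is a five-membered ring closure by an aryl radical on an allyl group. On the right, C8 is bonded to C3 in a five-membered ring made up of C8, the oxygen-bearing ring carbon, the oxygen, the methylene carbon and C3. C6 stands outside that ring as a methylene end. One bond forms, C3-C8, and C6-C3 drops to a single bond. As drawn, nothing breaks.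

What separates C3 and C8 at the transition state? Does the C6-C3 length there stand nearer to that of the reactant or to that of the product? The transition state shows C3-C8 measuring 2.33 Å at the saddle, and the product has C3-C8 at 1.51 Å at the product end of the path. For the other bond, the reactant has C6-C3 measuring 1.32 Å at the path's reactant end, the transition state a C6-C3 distance of 1.34 Å at the transition state and the product a C6-C3 distance of 1.48 Å at the path's end.

What is the barrier, and what is the energy of the whole step? For the energies, gas-phase electronic energy is meant, counted from the minimum at the start of the path. The neural network potential OrbMol v2 produced the structures and energies. The calculation gives a 1.9 kcal/mol barrier. The step comes out with a reaction energy of -36.3 kcal/mol, between the two end minima. A single starting conformer lies behind the barrier. The potential imitates ωB97M-V/def2-TZVPD.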